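Let us begin at the reactant end of the path, where every bond is still as drawn on the left of this reaction: `CC(C)(C)[CH2:7][C:8][N:5](C)C>>CC(C)(C)/[CH:7]=[CH:8]/[N:5](C)C`. Read the left side with me, atom by atom. You have a tert-butyl group bonded to C7. C7 also carries two hydrogens, and one of them we will call H7, so keep your eye on it. C7 is bonded to C8, and C8 has one other partner, the nitrogen N5, which carries two methyl groups. Count the bonds at C8 and you get two, with no hydrogen on that carbon. Now read the right side. The former H7 stands on C8, C7 keeps the tert-butyl group and one hydrogen, and N5 with its two methyl groups is still on C8. Between C7 and C8 you now see a double bond.

As drawn, from left to right, this step is a 1,2-shift of hydrogen in a singlet carbene.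

You can write the changes down yourself from the two drawings. H7-C8 forms. H7-C7 breaks. C7-C8 rises to a double bond. The tert-butyl group and the two methyl groups look the same on both sides.

So we walk along the path, from this end to the other, and ask our questions as we go. You need the conventions for that walk. The level is B3LYP-D3(BJ)/def2-SVP in the gas phase and the energies are given in electronic energy, unless something else is named; a barrier is counted from the minimum at the reactant end of the path. One more convention, for the bonds: bond orders are Wiberg bond orders in the IAO basis and charges are IAO charges. As for the course of this step, the path has a single stage.

Now watch H7, between C7 and C8. Where does it stand, then, between its two carbons? 10% into the stretch of the path in which the bonds change, the electronic energy at B3LYP-D3(BJ)/def2-SVP in the gas phase stands at 10.9 kcal/mol above the minimum at the reactant end of the path; H7-C8 is 1.74 Å long (bond order 0.08), H7-C7 is 1.13 Å long (0.84).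

Keep your eye on C8 as we go on. Where does the transition state lie? The transition state lies at 57% of the stretch of the path in which the bonds change. How high is it? The calculation gives a barrier in electronic energy above the minimum at the reactant end of the path at B3LYP-D3(BJ)/def2-SVP in the gas phase that comes to 29.9 kcal/mol. Right beside it stands a barrier in electronic energy above the minimum at the reactant end of the path at ωB97M-V/def2-TZVP//B3LYP-D3(BJ)/def2-SVP in the gas phase that comes to 32.0 kcal/mol. And how far have H7-C7 and H7-C8 come at that saddle point? The two forming and breaking bonds have made 54% of their change in bond order at the transition state, on average: by that measure (under 40% early, over 60% late) it is central; where it lies on the way, in per cent of the stretch, is another measure.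

Look at H7-C8 and H7-C7 there, each on its own. 57% into the stretch of the path in which the bonds change, the electronic energy at B3LYP-D3(BJ)/def2-SVP in the gas phase stands at 29.9 kcal/mol above the minimum at the reactant end of the path; H7-C8 is 1.29 Å long (bond order 0.50), H7-C7 is 1.37 Å long (0.41).

At 57% of that stretch the path is not yet at its end: the energy there lies 63.1 kcal/mol above the minimum at the product end of the path. The whole step has a reaction energy in electronic energy between the minima at the two ends of the path at B3LYP-D3(BJ)/def2-SVP in the gas phase that comes to -33.2 kcal/mol.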